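`C/[N:6]=[N+:9](\C)[N-:7]C(=O)C(F)(F)F.C1CC1[C:4]#[CH:5]`

The bonds at stake are N6-C4, N7-C5, N6-N9 and C4-C5, in this reaction: `C/[N:6]=[N+:9](\C)[N-:7]C(=O)C(F)(F)F.C1CC1[C:4]#[CH:5]>>C[N:6]1[N:9](C)[N:7](C(=O)C(F)(F)F)[CH:5]=[C:4]1C1CC1`. The step drawn here, read from left to right, is a 1,3-dipolar cycloaddition of an azimine to an alkyne.

The azimine is an open chain of three nitrogens, N6, N9 and N7. N6 carries a methyl group and is drawn with a double bond to N9, the middle atom of the chain. N9 carries the other methyl group and the formal positive charge. N7, at the far end of the chain, carries the formal negative charge and a trifluoroacetyl group, which is a carbonyl joined to a trifluoromethyl group. The alkyne is a terminal one: C4 carries a cyclopropyl ring of three carbons, C5 carries a hydrogen, and a triple bond joins the two.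

The two ends of the nitrogen chain are the atoms that meet the alkyne. The end with the methyl group, N6, goes to the carbon with the cyclopropyl ring, and the new bond N6-C4 forms. The end with the trifluoroacetyl group, N7, goes to the carbon with the hydrogen, and the new bond N7-C5 forms. N6-N9 drops to a single bond, and C4-C5 goes from triple to double.

What is new in the product is a five-membered ring of three nitrogens and two carbons with one carbon-carbon double bond in it, and the formal charges on N9 and N7 are gone. N6 and N7 each hold three single bonds, while C4 keeps the cyclopropyl ring and C5 keeps the hydrogen on the ring's double bond.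

On geometries from B3LYP-D3(BJ)/def2-SVP throughout: electronic energies in the gas phase, with barriers from the separated molecules. The barrier of this step: 6.4 kcal/mol at B3LYP-D3(BJ)/def2-SVP; 12.4 kcal/mol at B3LYP-D3(BJ)/def2-TZVP; the move, +6.0 kcal/mol. The 255 steps of its class computed alike show +5.2 kcal/mol in the median for that change, eight of ten between +3.7 kcal/mol and +6.3 kcal/mol: this step lies inside that span. In eight of ten or more of these steps the class's median, added to the barrier at B3LYP-D3(BJ)/def2-SVP, gave the barrier at B3LYP-D3(BJ)/def2-TZVP to within 1.5 kcal/mol: on a next step of the class computed alike allow for that much. Held against this step: the sum, 11.6 kcal/mol, lies 0.8 kcal/mol from the barrier at B3LYP-D3(BJ)/def2-TZVP, 12.4 kcal/mol: inside the allowance.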